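Look at the two molecules as drawn before you think about any energy. The azide `CC(C)(C)[N:7]=[N+:1]=[N-:9]` carries a tert-butyl group on N7, with N1 in the middle and N9 at the open end. The cyclopropene `C[C:8]1=[CH:2]C1` has a methyl group on C8 and a hydrogen on C2, and both carbons share a three-membered ring with one methylene carbon. In the product `CC(C)(C)[N:7]1[N:1]=[N:9][C@:8]2(C)C[C@H:2]12` N7 is joined to C2 and N9 to C8. So N7-C2 forms and N9-C8 forms, and C2-C8 and N7-N1 each drop to a single bond. The reacting atoms form a ring of five atoms at the transition state.

How high is the barrier? That question needs a convention, and here it is: what follows is electronic energy at ωB97M-V/def2-TZVP on geometries from B3LYP-D3(BJ)/def2-SVP in the gas phase wherever nothing else is named, with each barrier counted from the separated molecules. For this saddle point the calculation finds a barrier of 15.3 kcal/mol in electronic energy above the separated molecules at ωB97M-V/def2-TZVP//B3LYP-D3(BJ)/def2-SVP in the gas phase.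

Is that the only honest number for this saddle point? Let us go through the kinds of energy in turn. Zero-point energy is the vibrational energy that a molecule keeps even in its lowest vibrational state. Adding it yields a barrier of 16.3 kcal/mol in electronic energy with zero-point energy above the separated molecules at ωB97M-V/def2-TZVP//B3LYP-D3(BJ)/def2-SVP in the gas phase. The thermal terms come next, and you get a barrier of 15.7 kcal/mol in enthalpy above the separated molecules at ωB97M-V/def2-TZVP//B3LYP-D3(BJ)/def2-SVP in the gas phase. What happens on going to free energy? Here going from electronic energy to free energy (harmonic, 1 atm) at B3LYP-D3(BJ)/def2-SVP in the gas phase raises the barrier, counted from the separated molecules, by 13.5 kcal/mol. At the level of our convention you then have a barrier of 28.8 kcal/mol in free energy (harmonic, 1 atm) above the separated molecules at ωB97M-V/def2-TZVP//B3LYP-D3(BJ)/def2-SVP in the gas phase. Treat the low modes differently and the computed value is a barrier of 29.3 kcal/mol in free energy (low modes after Grimme, 1 atm) above the separated molecules at ωB97M-V/def2-TZVP//B3LYP-D3(BJ)/def2-SVP in the gas phase. Change the standard state as well and you arrive at a barrier of 27.4 kcal/mol in free energy (low modes after Grimme, 1 M) above the separated molecules at ωB97M-V/def2-TZVP//B3LYP-D3(BJ)/def2-SVP in the gas phase.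

Now the second thing you can vary: from where do you count? You have a second starting point to try. Counting from it, the calculation has a barrier of 18.8 kcal/mol in electronic energy above the complex of the two partners at ωB97M-V/def2-TZVP//B3LYP-D3(BJ)/def2-SVP in the gas phase. With the low modes treated after Grimme, the same starting point leads to a barrier of 20.9 kcal/mol in free energy (low modes after Grimme, 1 M) above the complex of the two partners at ωB97M-V/def2-TZVP//B3LYP-D3(BJ)/def2-SVP in the gas phase. How far apart do the two zeros lie at the level of the geometry? There, counted from the complex of the two partners the barrier in electronic energy at B3LYP-D3(BJ)/def2-SVP in the gas phase is 4.8 kcal/mol higher than counted from the separated molecules. Keep basis-set superposition in mind: with a double-zeta basis, partners that sit close use each other's basis functions, so the complex and the saddle point both come out a few kcal/mol too low relative to the separated molecules.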